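Question: which bonds have to be made and broken, between which labelled atoms, in `Br[C:5]#[N+:4][O-:2].N#CC[N:1]=[CH2:6]>>N#CC[N:1]1[C:5](Br)=[N:4][O:2][CH2:6]1`?

As drawn, from left to right, this step is a 1,3-dipolar cycloaddition of a nitrile oxide to an imine.

The bonds to be made are C5-N1 and O2-C6, and no bond is broken outright. C5-N4 drops from a triple to a double bond, and N1-C6 drops to a single bond. The nitrile oxide `[O-:2][N+:4]#[C:5]Br` carries bromine on C5, which is triply bonded to N4; N4 bears the positive formal charge, and O2, bonded to N4, bears the negative one. The imine `[CH2:6]=[N:1]CC#N` has a methylene end at C6, double-bonded to N1, and N1 carries a cyanomethyl group. C5 and O2 are the end atoms of the three-atom chain, and each takes one end of N1-C6. N4 and O2 are formally neutral in the product `N#CC[N:1]1[CH2:6][O:2][N:4]=[C:5]1Br`, a ring of five atoms: N1, C5, N4, O2 and C6.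

As its zero a barrier has the separated molecules; nothing was optimised in a solvent model: the gas-phase geometries are kept, and the energy in such a model is computed on them as they are; every barrier here is an electronic energy at B3LYP-D3(BJ)/def2-SVP. This step has a barrier of 6.5 kcal/mol in the gas phase and one of 7.2 kcal/mol in a conductor-like polarizable continuum model of toluene, a shift of +0.7 kcal/mol with the change of medium. Among the steps counted for the class, 73 in all, the barrier shifts by a median of +1.1 kcal/mol, in eight of ten steps by +0.4 kcal/mol to +1.7 kcal/mol; this step belongs to those counted and lies within that span. As for a further step of this class, add 1.1 kcal/mol to the value in the gas phase, and the result estimates that step's barrier in the conductor-like model of toluene, the margin being 0.7 kcal/mol, the span's greatest distance from the median; the margin speaks of the shift alone and leaves open whether the continuum model is right; the margin of this class is larger than half of its median shift (0.7 kcal/mol against 1.1 kcal/mol): in eight of ten counted steps the barrier shifts the same way, by +0.4 kcal/mol at one end and +1.7 kcal/mol at the other. Taking this step as the case, 6.5 kcal/mol plus 1.1 kcal/mol is 7.6 kcal/mol; the calculation in the conductor-like model of toluene gives 7.2 kcal/mol, and that leaves 0.4 kcal/mol, inside the margin; with nothing added the gap would be 0.7 kcal/mol.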